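`[H]/N=[C:7]1\[N:9]=[C:8](C)C[CH:1]1C`

The ring in which the bonds change has four atoms at the saddle point, C1, C7, N9 and C8, in the step `[H]/N=[C:7]1\[N:9]=[C:8](C)C[CH:1]1C>>C[C:8]1([N:9]=[C:7]=N)C[CH:1]1C`.

What do the drawn structures say about these four atoms? On the left stands a five-membered ring. C1 is bonded to C7, C7 to N9, and N9 to C8 by a double bond, while a methylene carbon links C8 back to C1. C7 also carries a doubly bonded nitrogen with its hydrogen, and C1 and C8 carry one methyl group each.

On the right stands a three-membered ring of C1, C8 and the methylene carbon. C8 keeps its methyl group and now also bears a chain of three atoms: N9, C7 and the end nitrogen, linked by two double bonds.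

Which bonds must change to get there? C1-C8 forms and C1-C7 breaks. C7-N9 rises to a double bond, and C8-N9 drops to a single bond.

At what level was the path located? The saddle point and the minima on both sides were optimised at B3LYP-D3(BJ)/def2-SVP, and every other level here is a single point on those geometries. Three questions stay open. How high is the barrier at the geometry's own level? What do the other levels give for it? And what happens to the energy between the two ends of the path?

Start with the barrier. Unless something else is named, an energy here is an electronic energy at B3LYP-D3(BJ)/def2-SVP in the gas phase, and a barrier is counted from the minimum at the reactant end of the path. For this ring opening and closing, the calculation finds an 86.1 kcal/mol barrier in electronic energy above the minimum at the reactant end of the path at B3LYP-D3(BJ)/def2-SVP in the gas phase.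

The single point with the same basis set gives an 86.7 kcal/mol barrier in electronic energy above the minimum at the reactant end of the path at B3LYP/def2-SVP//B3LYP-D3(BJ)/def2-SVP in the gas phase. With the other basis set, one functional yields an 82.8 kcal/mol barrier in electronic energy above the minimum at the reactant end of the path at M06-2X/def2-TZVP//B3LYP-D3(BJ)/def2-SVP in the gas phase. The remaining one comes to an 85.4 kcal/mol barrier in electronic energy above the minimum at the reactant end of the path at ωB97M-V/def2-TZVP//B3LYP-D3(BJ)/def2-SVP in the gas phase.

Now the two ends of the path, taken in the same order of levels. The geometry's own level has a 28.6 kcal/mol reaction energy in electronic energy between the minima at the two ends of the path at B3LYP-D3(BJ)/def2-SVP in the gas phase. The single point with the same basis set has a 27.9 kcal/mol reaction energy in electronic energy between the minima at the two ends of the path at B3LYP/def2-SVP//B3LYP-D3(BJ)/def2-SVP in the gas phase. The next entry is a 26.3 kcal/mol reaction energy in electronic energy between the minima at the two ends of the path at M06-2X/def2-TZVP//B3LYP-D3(BJ)/def2-SVP in the gas phase. The last is a 30.8 kcal/mol reaction energy in electronic energy between the minima at the two ends of the path at ωB97M-V/def2-TZVP//B3LYP-D3(BJ)/def2-SVP in the gas phase.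

How far does each barrier stand from the one at the geometry's own level? Begin again with the level that shares its basis set: set against B3LYP-D3(BJ)/def2-SVP, B3LYP/def2-SVP//B3LYP-D3(BJ)/def2-SVP moves the barrier, counted from the minimum at the reactant end of the path, by 0.7 kcal/mol, which counts as about the same, both in electronic energy in the gas phase. Then come the two levels with the other basis set. For the first of these, set against B3LYP-D3(BJ)/def2-SVP, M06-2X/def2-TZVP//B3LYP-D3(BJ)/def2-SVP lowers the barrier, counted from the minimum at the reactant end of the path, by 3.2 kcal/mol, both in electronic energy in the gas phase. For the second, set against B3LYP-D3(BJ)/def2-SVP, ωB97M-V/def2-TZVP//B3LYP-D3(BJ)/def2-SVP moves the barrier, counted from the minimum at the reactant end of the path, by 0.7 kcal/mol, which counts as about the same, both in electronic energy in the gas phase.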